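Ring first. Five atoms carry the bond changes in `C/[N:4]=[N+:1](/C)[O-:9].C[CH:7]=[CH2:2]>>C[N:4]1[N:1](C)[O:9][CH2:2][C@H:7]1C`: N4, N1, O9, C2 and C7. N4-C7 and O9-C2 form, and the ring closes through N1, which links N4 and O9. N4-N1 drops to a single bond, and C7-C2 drops to a single bond as well.

The partner `C/[N:4]=[N+:1](/C)[O-:9]` is common to both reactions. The change is on the alkene: C7 carries a methyl group in `[CH2:2]=[CH:7]C` and a methoxycarbonyl group in `[CH2:2]=[CH:7]C(=O)OC`, and C2 is the methylene end in both. The varied group therefore sits directly on an atom that gains a bond, the new bond there being N4-C7. What does this one swap do to the barrier? Does it touch the bond at C7, the bond at C2, or both?

Barrier now. Barriers are counted from the separated molecules; unless something else is named they are given in electronic energy, in the gas phase, at ωB97M-V/def2-TZVP//B3LYP-D3(BJ)/def2-SVP. In the calculation, going from the methoxycarbonyl member to the methyl member raises the barrier in electronic energy above the separated molecules at ωB97M-V/def2-TZVP//B3LYP-D3(BJ)/def2-SVP in the gas phase by 6.3 kcal/mol, from 23.6 kcal/mol to 29.9 kcal/mol.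

On to the transition states. The charges are IAO charges and the bond orders are of Wiberg's kind, in the IAO basis, at B3LYP-D3(BJ)/def2-SVP. As for the place on the path, the transition state is central in both members.

The group stands on C7. Start with the bond there: how far has N4-C7 come in each member? The computed shares say that the share of its change in bond order that N4-C7 has made at the transition state of the methyl member, 47%, is larger than that at the transition state of the methoxycarbonyl member, 41%. Now the other new bond, at the methylene end. How far has O9-C2 come? Here the share of its change in bond order that O9-C2 has made at the transition state of the methoxycarbonyl member, 57%, is larger than that at the transition state of the methyl member, 46%.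

Next the charges, read member against member. At the carbon bearing the group, the charge on C7 at the transition state of the methoxycarbonyl member, -0.22 e, is more negative than that at the transition state of the methyl member, -0.12 e. At the methylene end, the charge on C2 at the transition state of the methoxycarbonyl member, -0.16 e, is more positive than that at the transition state of the methyl member, -0.22 e. N4 is the nitrogen bonding to C7, and there the charge on N4 at the transition state of the methyl member, -0.22 e, is more negative than that at the transition state of the methoxycarbonyl member, -0.19 e. For O9 the calculation shows a charge of -0.37 e on O9 at the transition state of the methoxycarbonyl member beside a charge of -0.39 e on O9 at the transition state of the methyl member.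

Where does the step end? Computed for both members, the reaction energy in electronic energy between the separate, relaxed molecules of the two sides at ωB97M-V/def2-TZVP//B3LYP-D3(BJ)/def2-SVP in the gas phase for the methoxycarbonyl member, -14.6 kcal/mol, is higher than that for the methyl member, -15.8 kcal/mol. Back to the barriers once again: the barrier in electronic energy above the separated molecules at B3LYP-D3(BJ)/def2-SVP in the gas phase for the methoxycarbonyl member, 18.1 kcal/mol, is lower than that for the methyl member, 24.6 kcal/mol.

Which of the bond shares goes with the barrier in this pair?

In this pair the lower barrier in electronic energy above the separated molecules at ωB97M-V/def2-TZVP//B3LYP-D3(BJ)/def2-SVP in the gas phase goes with the larger share of its change in bond order that O9-C2 has made at the transition state.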